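`N(C(c1[n:10][c:11]([n:6]([c:4]1CC)-[c:5]1ccc(Cl)c[cH:7]1)-[c:1]1[c:9](ccc[cH:2]1)[Cl:3])=O)N1CCCCC1`

A five-membered aromatic ring with two nitrogens, N6 and N10, sits at the centre of this molecule, and everything else hangs from it. At C11, between those nitrogens, the single bond C1-C11 joins a six-membered aromatic ring. At N6, the bond N6-C5 joins a second six-membered aromatic ring, whose carbon across from C5 carries a chlorine. C4 holds an ethyl group, and the ring carbon between C4 and N10 holds a carbonyl whose amide nitrogen is bonded to the nitrogen of a piperidine ring. You asked what it takes for the ring on C11 to swing across, and the answer starts from the drawing.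

`N(C(c1[n:10][c:11]([n:6]([c:4]1CC)-[c:5]1ccc(Cl)c[cH:7]1)-[c:1]1[c:9](ccc[cH:2]1)[Cl:3])=O)N1CCCCC1`

Structures and energies come from OrbMol v2 (a neural network potential). Take C1-C11 as the moving part. The step is the passage of two linked aromatic rings through a common plane. Now read the atoms that flank it, two on each ring. Around C1-C11, C9 bears a chlorine, C2 bears a hydrogen, N6 bears an aryl ring and N10 is bare.

The drawing leaves several questions open. Which atoms meet on the way across? How near do they come? Does the bond itself stay as drawn? Does anything else move along with the ring? And what does the whole turn cost? Take them in order.

Going through the plane brings C9 past N10 and C2 past N6. The twist of one ring against the other moves from about 80° through 0° at the top of the barrier to about 75°. The dihedral angle C9-C1-C11-N6 measures 180° at the top of the barrier. Where C9 passes N10, the nearest approach is Cl3···N10 at 2.87 Å. Where C2 passes N6, H2···C5 closes to 2.24 Å at the top of the barrier. C1-C11 is 1.48 Å at all three points. The potential approximates ωB97M-V with def2-TZVPD. The group joined through N6-C5 turns as well.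

That leaves the cost. Gas-phase electronic energy is meant, counted from the starting form. The turn takes a 7.2 kcal/mol barrier. The barrier comes from one initial conformer. The end minus the start comes to 0.0 kcal/mol, and the two count as level. A second flat form, C9 beside N6, was left out.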